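The forecaster thought at once of a fused bicycle that should open easily. The reactant `C[C:6]1=[CH:4][C:5]2(C(N)=O)[NH:9][N:7]12` has a four-membered ring made of C6, C4, C5 and N7 and a three-membered ring made of C5, N9 and N7. The two rings share the bond C5-N7. In the product `C[c:6]1[cH:4][c:5](C(N)=O)[nH:9][n:7]1` that shared bond is gone, and the five atoms C6, C4, C5, N9 and N7 make up one five-membered ring. A carboxamide group stands on C5, a methyl group on C6, and N9 carries a hydrogen on both sides of the arrow. As drawn, only C5-N7 breaks; no bond forms.

The forecaster reasoned that cutting the shared bond would release both small rings in one stroke. It reasoned that the electrons set free would spread over the new five-membered ring, so that the product should lie very low in energy. From so large a release of energy the forecaster inferred that the transition state should come early. The skeleton was expected to keep its bicyclic look at that point, and the shared bond was expected to be stretched only part of the way. The forecaster argued that the carboxamide group could steady whatever character develops on C5 as the bond lengthens. It thought that the lone pairs on the two nitrogen atoms could feed into the breaking bond. For these reasons the climb was expected to be an easy one.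

The geometry of the breaking bond comes first. The optimised structures have C5-N7 measuring 1.47 Å at the reactant end of the path and C5-N7 measuring 1.91 Å at the transition state. On that distance, the forecast of 1.90 Å for C5-N7 is 0.01 Å shorter than the calculated value and counts as a hit.

The next question is how far the electronic change has come at the saddle point. A word on terms: by bond order is meant the Wiberg bond order in the IAO basis, by charge the IAO charge, at B3LYP-D3(BJ)/def2-SVP. The saddle point shows C5-N7 with a bond order of 0.46 at the transition state, and C5-N7 has covered 60% of the way to its product bond order. Around the ring, the calculation finds C5-C4 with a bond order of 1.01, C6-C4 with a bond order of 1.57 and C6-N7 with a bond order of 1.19. The two ends of the breaking bond can also be followed through their charges. On the carbon end there is a charge of 0.15 e on C5 at the reactant end of the path and a charge of 0.27 e on C5 at the transition state. The nitrogen end carries a charge of -0.23 e on N7 at the reactant end of the path and a charge of -0.35 e on N7 at the transition state. As to the course of the reaction, the path runs in one stage. Where the saddle point stands along that course has its own answer: the blind forecast that the transition state would be early does not hold: the transition state is central.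

The energies remain. For these a convention is needed: what follows is electronic energy at ωB97M-V/def2-TZVP on geometries from B3LYP-D3(BJ)/def2-SVP in the gas phase wherever nothing else is named, with each barrier counted from the minimum at the reactant end of the path. Between reactant and product the computed profile has a reaction energy of -79.9 kcal/mol in electronic energy between the minima at the two ends of the path at ωB97M-V/def2-TZVP//B3LYP-D3(BJ)/def2-SVP in the gas phase. For the opening of `CC1=CC2(C(N)=O)NN12` the calculation gives a barrier in electronic energy above the minimum at the reactant end of the path at ωB97M-V/def2-TZVP//B3LYP-D3(BJ)/def2-SVP in the gas phase that comes to 26.9 kcal/mol. The blind forecast of 15.0 kcal/mol for the barrier in electronic energy above the minimum at the reactant end of the path at ωB97M-V/def2-TZVP//B3LYP-D3(BJ)/def2-SVP in the gas phase lies 11.9 kcal/mol under the calculated value.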